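Take the drawing as a synthetic chemist would. `CC[C:7]1([N+:8](=[O:1])[O-:2])CCCC[CH2:6]1` is a six-membered carbon ring with an ethyl group and a nitro group on one and the same ring carbon. That carbon is C7, and it carries no hydrogen of its own. The nitro group hangs on it through C7-N8, with N8 drawn with a plus charge, O1 doubly bonded to N8, and O2 singly bonded to N8 and carrying the minus charge. Right next door in the ring sits C6, a methylene carbon, and H6 is one of its two hydrogens.

The reaction as drawn is `CC[C:7]1([N+:8](=[O:1])[O-:2])CCCC[CH2:6]1>>CC[C:7]1=[CH:6]CCCC1.[N:8](=[O:1])[OH:2]`. As drawn, from left to right, this step is a five-centre loss of nitrous acid from a nitroalkane.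

Reading the two sides against each other, two bonds break, H6-C6 and C7-N8, and one forms, H6-O2. C6-C7 rises to a double bond. The ethyl group stays on C7, C6 keeps its other hydrogen, and the ring stays whole. The organic product is the alkene `CC[C:7]1=[CH:6]CCCC1`. H6 ends up on O2, N8 keeps both its oxygens, and the nitro group leaves as nitrous acid, `O=NO`.

Three things stay open from the drawing alone: the height of the pass, its place along the path, and the timing of the bonds. Throughout, the setting, unless another is named: electronic energy, B3LYP-D3(BJ)/def2-SVP, the gas phase, with a barrier measured from the minimum at the reactant end of the path. For the bonds, the bond orders are of Wiberg's kind, in the IAO basis and the charges are IAO charges.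

Keep an eye on H6, C6, O2 and C7-N8 on the way up. In the calculation, the point at 76% of the stretch of the path in which the bonds change has an electronic energy at B3LYP-D3(BJ)/def2-SVP in the gas phase of 42.4 kcal/mol above the minimum at the reactant end of the path, with 1.45 Å for H6-O2 (bond order 0.24), 1.20 Å for H6-C6 (0.60), 2.29 Å for C7-N8 (0.26).

How high does the path go? The climb comes out as a 43.6 kcal/mol barrier in electronic energy above the minimum at the reactant end of the path at B3LYP-D3(BJ)/def2-SVP in the gas phase. Beside it stands a 46.2 kcal/mol barrier in electronic energy above the minimum at the reactant end of the path at ωB97M-V/def2-TZVP//B3LYP-D3(BJ)/def2-SVP in the gas phase.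

Where does the transition state lie? The transition state comes at 80% of the stretch of the path in which the bonds change, and judged by how far the bond changes have come, the transition state is late. The path has a single stage.

Do H6-C6 and H6-O2 change one after the other or as a pair? Along the path H6-C6 and H6-O2 change together.

And what of C7-N8, the bond to the nitro group? C7-N8 is further along than H6-C6 at the transition state, and at the transition state, C7-N8 is further along than H6-O2.

Now look at H6 on its way to O2, and at C6, the carbon it comes from. The calculation has it that the point at 99% of the stretch of the path in which the bonds change has an electronic energy at B3LYP-D3(BJ)/def2-SVP in the gas phase of 31.9 kcal/mol above the minimum at the reactant end of the path, with 1.00 Å for H6-O2 (bond order 0.74), 1.78 Å for H6-C6 (0.09), 2.37 Å for C7-N8 (0.05).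

From the point at 99% of that stretch the energy has 14.3 kcal/mol yet to fall to the minimum at the product end of the path. The step carries a reaction energy that comes to 17.6 kcal/mol in electronic energy between the minima at the two ends of the path at B3LYP-D3(BJ)/def2-SVP in the gas phase.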